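`C[C:9](=[O:6])[N-:3][N+:2]#[C:4]c1ccoc1`

A methyl group and a carbonyl oxygen, O6, sit on C9, and a furan ring sits on C4, in the reaction `C[C:9](=[O:6])[N-:3][N+:2]#[C:4]c1ccoc1>>C[c:9]1[o:6][c:4](-c2ccoc2)[n:2][n:3]1`. The step drawn here, read from left to right, is a ring closure of an N-acyl nitrile imine to a 1,3,4-oxadiazole.

The reactant is an open chain in which C9, N3, N2 and C4 stand in a row between the methyl group and the furan ring. N3 lies between C9 and N2, carries the formal negative charge and bears no hydrogen. N2 carries the formal positive charge and is joined to C4 by a triple bond. C4 therefore has two neighbours, N2 and a carbon of the furan ring, and that carbon has no bond to the furan oxygen. The furan ring has five atoms, four carbons and one oxygen. It takes no part in the bond changes. O6 is joined to C9 by a double bond and has no other neighbour. The two formal charges sit on adjacent nitrogens, and the molecule as a whole is neutral.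

O6 and C4 stand at the two ends of the chain O6, C9, N3, N2, C4, so a bond between them closes a ring. C4-O6 forms as the one new bond of the step, and no bond breaks as drawn. C9-O6 drops to a single bond. N3-C9 rises to a double bond. C4-N2 drops to a double bond. The product carries no formal charges and holds a new five-membered ring in which O6 bridges C9 and C4, with the methyl group on C9 and the furan ring on C4.

Counted from the reactant at its lowest located minimum: electronic energies, gas phase, geometries from B3LYP-D3(BJ)/def2-SVP throughout. At B3LYP-D3(BJ)/def2-SVP this step's barrier is 6.3 kcal/mol, at ωB97M-V/def2-TZVP 4.1 kcal/mol: a move by -2.2 kcal/mol. The class's own record, 97 steps computed alike: a median move of -1.6 kcal/mol, eight of ten from -2.3 kcal/mol to -1.4 kcal/mol: this step lies inside that span. In eight of ten or more of these steps the class's median, added to the barrier at B3LYP-D3(BJ)/def2-SVP, gave the barrier at ωB97M-V/def2-TZVP to within 0.7 kcal/mol: on a next step of the class computed alike allow for that much. This step's own sum, 4.7 kcal/mol, misses its barrier at ωB97M-V/def2-TZVP by 0.6 kcal/mol: within the allowance; without the median added the miss is 2.2 kcal/mol; this step is itself among the 97 steps counted.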